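A: The forecaster saw the drawn structures, the two bonds that change, the level, the medium and what was asked. It saw no number of the calculation. The step as drawn is `C(NC(=O)c1ccc2[c:2]([Cl:1])nccc2n1)c1ccccc1OC.C1C[NH:6]CC1>>C(=O)(NCc1c(OC)cccc1)c1ccc2[c:2]([NH+:6]3CCCC3)nccc2n1.[Cl-:1]`. In the substrate, C2 is a ring carbon bonded to Cl1, and N6 is the nitrogen of the pyrrolidine. In the product, N6 is bonded to C2 and carries a positive charge, and chloride stands alone. So C2-N6 forms and C2-Cl1 breaks.

B: What class of step is that?

A: The drawing shows an attack by a neutral amine at a heteroaryl carbon that carries chlorine.

B: What did the forecaster make of the ring?

A: The forecaster reasoned that a ring nitrogen beside C2 would make C2 a good electrophile. It reasoned that the second ring nitrogen and the amide group would pull further electron density from the ring system. It thought the ring should be able to carry the negative charge of the attack.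

B: And the height of the barrier?

A: The forecaster argued that two neutral molecules would have to develop a positive ammonium centre and a negative charge with nothing to stabilise that separation. It expected attraction between amine and substrate to offset part of the barrier, but it judged that charge separation would keep the barrier up.

B: What geometry did it picture?

A: The forecaster pictured a late addition-like saddle point. It expected C2-N6 to be only somewhat longer than a normal single bond from an ammonium nitrogen to an aryl carbon. It expected C2-Cl1 to be stretched well beyond its usual length, since chloride departure should supply much of the charge development.

B: What stands behind the numbers?

A: The source of the structures and energies is a neural network potential, OrbMol v2. The scale is gas-phase electronic energy, from the separated molecules, except where stated. One initial conformer underlies the barrier.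

B: How high is the saddle point?

A: The computed step has a 13.3 kcal/mol barrier. The blind forecast of 27.0 kcal/mol for the barrier ended up 13.7 kcal/mol too high.

B: What about C2-N6?

A: GFN2-xTB yielded the Wiberg bond orders and the charges. The product side has C2-N6 of length 1.46 Å at the end of the path. The saddle point shows a C2-N6 bond order of 0.58 in the transition structure and a C2-N6 distance of 1.74 Å at the transition state. The guess of 1.62 Å for C2-N6 proved 0.12 Å too short.

B: And C2-Cl1?

A: The optimised reactant has C2-Cl1 measuring 1.74 Å at the path's reactant end. The saddle point shows a C2-Cl1 bond order of 0.80 in the transition structure and a C2-Cl1 distance of 1.88 Å at the transition state. The guess of 2.25 Å for C2-Cl1 was 0.37 Å too long. The potential approximates ωB97M-V/def2-TZVPD. To agree with DFT on like steps, the energy of the saddle point was lowered by three tenths of a kcal/mol.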